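Notes on `CO[C:9](=[CH2:5])[CH2:3][O:1][C:7]#[N:8]>>CO[C:9]([CH2:5][N:8]=[C:7]=[O:1])=[CH2:3]`, reading the left side as drawn. C9 is the middle carbon of the allyl unit and carries a methoxy group. C5 is the methylene end doubly bonded to C9. C3, on the other side of C9, is a methylene carbon singly bonded to it, and it carries O1. O1 links C3 to C7, and C7 is triply bonded to N8, so O1 bears a cyano group. C7 has no neighbours beyond O1 and N8, and N8 has none beyond C7.

The step drawn here, read from left to right, is a [3,3]-sigmatropic rearrangement of an allylic cyanate or thiocyanate to an isocyanate or isothiocyanate.

For this step the allylic cyanate is the left-hand molecule, with C3, C9 and C5 as the allyl unit and O1, C7 and N8 as the cyanate unit. Two bonds are at stake between the units. O1-C3 breaks. N8-C5 forms, joining the nitrogen end of the cyano group to the methylene end C5. Four other bonds change order. In the allyl unit, C3-C9 rises to a double bond and C9-C5 drops to a single bond. In the cyanate unit, C7-O1 rises to a double bond and N8-C7 drops from a triple to a double bond. At the saddle point the reacting atoms O1, C3, C9, C5, N8 and C7 form a ring of six atoms. The methoxy group stays on C9 on both sides of the arrow, and C3 and C5 each keep their two hydrogens. The product `[CH2:3]=[C:9]([CH2:5][N:8]=[C:7]=[O:1])OC` is an isocyanate with N8 on C5, and C3 is the new methylene end of its alkene.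

In this class one molecule passes through the saddle point; level, geometries and harmonic frequencies: B3LYP-D3(BJ)/def2-SVP, gas phase; both barriers count from the reactant at its lowest located minimum. Vibrations keep half a quantum each even at absolute zero: the zero-point energy; its change on the way to the saddle point goes into the barrier. This reaction's barrier: 19.0 kcal/mol in electronic energy, 17.4 kcal/mol with zero-point energy; the correction is -1.6 kcal/mol. Over 168 counted reactions of the class: a median of -0.9 kcal/mol, -1.4 kcal/mol to -0.6 kcal/mol for four in five. What to try on a further reaction of the class: take off 0.9 kcal/mol, allow a margin of 0.5 kcal/mol; at least four cases in five stayed inside that. For this reaction the median correction gives 18.1 kcal/mol, the computed barrier 17.4 kcal/mol: a gap of 0.7 kcal/mol, outside the margin.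

How often such an estimate holds was counted on some computed cases of the class; for further cases it may hold less often.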